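`COc1ccc(-[c:8]2[n:7][n:5][cH:3][n:4][n:10]2)cc1.C[C:1]#[CH:2]`

On the ring of the left-hand molecule we see a para-methoxyphenyl group at C8 and a lone hydrogen at C3. That ring is six-membered, with four nitrogens and two carbons. N7 and N10 flank C8, while N5 and N4 flank C3. On the alkyne, C1 carries the methyl group and C2 carries a hydrogen. Let us write the whole thing on the board: `COc1ccc(-[c:8]2[n:7][n:5][cH:3][n:4][n:10]2)cc1.C[C:1]#[CH:2]>>COc1ccc([C@@:8]23[N:7]=[N:5][C@@H:3]([N:4]=[N:10]2)[CH:2]=[C:1]3C)cc1`. Two bonds form, C8-C1 and C3-C2. N7-N5 and N10-N4 rise to double bonds, C1-C2 drops from a triple to a double bond, and the four ring C-N bonds end as single bonds.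

The step drawn here, read from left to right, is a Diels-Alder reaction of an azine with an alkyne.

One would expect the four ring nitrogens to keep the ring electron-poor. The forecaster reasoned that the aryl group should slightly dampen reactivity. The forecaster expected the methyl group to activate the alkyne only weakly. The forecaster concluded that the gap between the alkyne's filled orbital and the ring's empty orbital should still be modest. For the overall energy, the forecaster reasoned that two pi bonds would be traded for two sigma bonds. The adduct should then lie below the reactants despite the cage it gains.

For what comes next we take the setting, unless another is named: electronic energy, ωB97M-V/def2-TZVP//B3LYP-D3(BJ)/def2-SVP, the gas phase, with a barrier measured from the separated molecules. The calculation arrives at a barrier that comes to 18.3 kcal/mol above the separated molecules, in electronic energy at ωB97M-V/def2-TZVP//B3LYP-D3(BJ)/def2-SVP in the gas phase. The blind forecast of 24.0 kcal/mol for the barrier in electronic energy above the separated molecules at ωB97M-V/def2-TZVP//B3LYP-D3(BJ)/def2-SVP in the gas phase came out 5.7 kcal/mol too high.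

Now let us move the zero to the complex of the two partners. Here we read a barrier that comes to 23.5 kcal/mol above the complex of the two partners, in electronic energy at ωB97M-V/def2-TZVP//B3LYP-D3(BJ)/def2-SVP in the gas phase. We can put the same question to the level of the geometries themselves. Counted from the complex of the two partners the barrier in electronic energy at B3LYP-D3(BJ)/def2-SVP in the gas phase is 6.6 kcal/mol higher than counted from the separated molecules. Keep basis-set superposition in mind: with a double-zeta basis, partners that sit close use each other's basis functions, so the complex and the saddle point both come out a few kcal/mol too low relative to the separated molecules.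

Next we keep the geometries and change the method. On the geometries optimised at B3LYP-D3(BJ)/def2-SVP, the saddle point's and those of the minima on both sides, the barrier in electronic energy above the separated molecules in the gas phase comes to 13.9 kcal/mol at B3LYP-D3(BJ)/def2-SVP, 10.8 kcal/mol at PBE0-D3(BJ)/def2-SVP, 17.9 kcal/mol at ωB97X-D/6-311+G(d,p), 17.2 kcal/mol at ωB97X-D/def2-SVP and 18.3 kcal/mol at ωB97M-V/def2-TZVP. Set against the geometry's own level, we note that in electronic energy in the gas phase, the change from B3LYP-D3(BJ)/def2-SVP to PBE0-D3(BJ)/def2-SVP//B3LYP-D3(BJ)/def2-SVP lowers the barrier, counted from the separated molecules, by 3.1 kcal/mol. We also see that in electronic energy in the gas phase, the change from B3LYP-D3(BJ)/def2-SVP to ωB97X-D/6-311+G(d,p)//B3LYP-D3(BJ)/def2-SVP raises the barrier, counted from the separated molecules, by 4.0 kcal/mol. Likewise, in electronic energy in the gas phase, the change from B3LYP-D3(BJ)/def2-SVP to ωB97X-D/def2-SVP//B3LYP-D3(BJ)/def2-SVP raises the barrier, counted from the separated molecules, by 3.3 kcal/mol.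

Last come the continuum media, one polar name and one nonpolar name on the board. On the first line we write that at B3LYP-D3(BJ)/def2-SVP, in electronic energy, a conductor-like polarizable continuum model of acetonitrile in place of the gas phase moves the barrier, counted from the separated molecules, by 0.2 kcal/mol: the two values count as about the same. The second line says that at B3LYP-D3(BJ)/def2-SVP, in electronic energy, the SMD (solvation model based on density) continuum model of acetonitrile in place of the gas phase raises the barrier, counted from the separated molecules, by 1.8 kcal/mol. Turning to the third, at B3LYP-D3(BJ)/def2-SVP, in electronic energy, a conductor-like polarizable continuum model of toluene in place of the gas phase moves the barrier, counted from the separated molecules, by 0.0 kcal/mol: the two values count as about the same. And on the fourth, at B3LYP-D3(BJ)/def2-SVP, in electronic energy, the SMD (solvation model based on density) continuum model of toluene in place of the gas phase raises the barrier, counted from the separated molecules, by 3.0 kcal/mol.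

Finally we ask where the step leads. We begin with a reaction energy of -27.1 kcal/mol between the minima at the two ends of the path, in electronic energy at B3LYP-D3(BJ)/def2-SVP in the gas phase. Then comes a reaction energy of -30.4 kcal/mol between the minima at the two ends of the path, in electronic energy at ωB97M-V/def2-TZVP//B3LYP-D3(BJ)/def2-SVP in the gas phase. The calculation also has a reaction energy of -35.6 kcal/mol between the separate, relaxed molecules of the two sides, in electronic energy at ωB97M-V/def2-TZVP//B3LYP-D3(BJ)/def2-SVP in the gas phase. The blind forecast of -32.0 kcal/mol for the reaction energy in electronic energy between the separate, relaxed molecules of the two sides at ωB97M-V/def2-TZVP//B3LYP-D3(BJ)/def2-SVP in the gas phase came out 3.6 kcal/mol too high.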